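Start with the drawing, `CC(=O)N1[CH2:4][CH:6]=[C:1](c2cccc(Cl)c2)[CH2:8]1>>CC(=O)n1[cH:4][cH:6][c:1](-c2cccc(Cl)c2)[cH:8]1.[H][H]`. C4 carries H4 and is bonded to the ring nitrogen and to C6. C8 carries H8 and is bonded to the same nitrogen and to C1. The nitrogen bears an acetyl group, and C1 bears a chlorophenyl group. Which bonds must change? H4-C4 and C8-H8 break and H4-H8 forms, while C6-C1 drops to a single bond and C4-C6 and C1-C8 gain double-bond character.

The step drawn here, read from left to right, is a loss of dihydrogen from a five-membered ring (a 1,4-elimination across the ring).

What could one foresee from this alone? The forecaster reasoned that two strong carbon-hydrogen bonds must stretch a long way before the new bond between the hydrogens takes shape. It pictured both hydrogens leaning toward each other over the ring. It reasoned that the acetyl carbonyl would tie up the nitrogen lone pair, so the nitrogen should help only slightly. The payoff of the aromatic ring was expected to be only partly present at the saddle point. The chlorophenyl group was expected to have only a slight effect on the barrier. For the overall energy, the forecaster argued that trading two carbon-hydrogen bonds for one bond between the hydrogens and one new pi bond should normally cost energy. It thought the aromatic ring would repay that cost only in part, and that the acetyl group would weaken the repayment further.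

What has to be known next is the height of the saddle point, and on what scale. The level is ωB97M-V/def2-TZVP//B3LYP-D3(BJ)/def2-SVP in the gas phase, the energies are given in electronic energy and a barrier is counted from the reactant at its lowest located minimum, unless something else is named. The calculation assigns the saddle point a barrier of 60.7 kcal/mol in electronic energy above the reactant at its lowest located minimum at ωB97M-V/def2-TZVP//B3LYP-D3(BJ)/def2-SVP in the gas phase. The blind forecast of 49.0 kcal/mol for the barrier in electronic energy above the reactant at its lowest located minimum at ωB97M-V/def2-TZVP//B3LYP-D3(BJ)/def2-SVP in the gas phase proved 11.7 kcal/mol too low.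

Is that the only figure worth quoting? Zero-point energy is the next thing to ask about, and it brings a barrier of 55.6 kcal/mol in electronic energy with zero-point energy above the reactant at its lowest located minimum at ωB97M-V/def2-TZVP//B3LYP-D3(BJ)/def2-SVP in the gas phase. Enthalpy gives a barrier of 55.2 kcal/mol in enthalpy above the reactant at its lowest located minimum at ωB97M-V/def2-TZVP//B3LYP-D3(BJ)/def2-SVP in the gas phase. The free energy comes to a barrier of 56.2 kcal/mol in free energy (harmonic, 1 atm) above the reactant at its lowest located minimum at ωB97M-V/def2-TZVP//B3LYP-D3(BJ)/def2-SVP in the gas phase. What of the low modes? Their treatment yields a barrier of 56.1 kcal/mol in free energy (low modes after Grimme, 1 atm) above the reactant at its lowest located minimum at ωB97M-V/def2-TZVP//B3LYP-D3(BJ)/def2-SVP in the gas phase.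

One choice remains. The standard state of a free energy says at which pressure or concentration each species is counted, and for dissolved species that is a set concentration. The harmonic treatment on that footing has a barrier of 56.2 kcal/mol in free energy (harmonic, 1 M) above the reactant at its lowest located minimum at ωB97M-V/def2-TZVP//B3LYP-D3(BJ)/def2-SVP in the gas phase. The Grimme treatment on the same footing has a barrier of 56.1 kcal/mol in free energy (low modes after Grimme, 1 M) above the reactant at its lowest located minimum at ωB97M-V/def2-TZVP//B3LYP-D3(BJ)/def2-SVP in the gas phase.

Where does the step lead? The reaction shows a reaction energy that comes to 14.8 kcal/mol in electronic energy between the minima at the two ends of the path at B3LYP-D3(BJ)/def2-SVP in the gas phase. A second figure is a reaction energy that comes to 16.1 kcal/mol in electronic energy between the minima at the two ends of the path at ωB97M-V/def2-TZVP//B3LYP-D3(BJ)/def2-SVP in the gas phase. The separated molecules show a reaction energy that comes to 17.4 kcal/mol in electronic energy between the separate, relaxed molecules of the two sides at ωB97M-V/def2-TZVP//B3LYP-D3(BJ)/def2-SVP in the gas phase. On the reaction energy: the blind forecast of 5.0 kcal/mol for the reaction energy in electronic energy between the separate, relaxed molecules of the two sides at ωB97M-V/def2-TZVP//B3LYP-D3(BJ)/def2-SVP in the gas phase proved 12.4 kcal/mol too low.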